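The molecule `CC(C)/[CH:3]=[N+:4](/C)[CH2-:5]` carries an isopropyl group on C3, a methyl group on N4 and two hydrogen atoms on C5, with a formal positive charge on N4 and a formal negative charge on C5. Its partner in the hydroxymethyl member, `OC[C:8]#[CH:2]`, is a terminal alkyne: C2 bears hydrogen and C8 bears the hydroxymethyl group. The whole step is drawn as `CC(C)/[CH:3]=[N+:4](/C)[CH2-:5].OC[C:8]#[CH:2]>>CC(C)[C@@H:3]1[N:4](C)[CH2:5][CH:2]=[C:8]1CO`. Two bonds form, C3-C8 and C5-C2, and the reacting atoms C3, N4, C5, C2 and C8 close a ring of five atoms. C3-N4 drops to a single bond, while C8-C2 is drawn triple in the alkyne and double in the product `CC(C)[C@H:3]1[C:8](CO)=[CH:2][CH2:5][N:4]1C`. As drawn, the formal charges on N4 and C5 are gone from that product, and C5 ends up as a ring methylene next to N4.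

All five members start from the same molecule bearing the isopropyl group, and only the group on C8 changes. That group sits on the alkyne carbon that bonds to C3, so in the product it stands on the ring atom next to the one bearing the isopropyl group. The hydroxymethyl member and the methyl member, `[CH:2]#[C:8]C`, attach a saturated carbon to C8. The bromo member, `[CH:2]#[C:8]Br`, the methylthio member, `[CH:2]#[C:8]SC`, and the chloro member, `[CH:2]#[C:8]Cl`, attach bromine, sulfur and chlorine directly to C8.

From the structures one would expect the group on C8 to decide the barrier through the acceptor character it gives the alkyne. The forecaster reasoned that the ylide was electron-rich and that a better acceptor would lower the barrier. The forecaster argued that halogens would withdraw through the triple bond and make C2 more electrophilic. The forecaster thought that bromine was more polarizable than chlorine and expected that the bromo member would have the lowest barrier, with the chloro member next. The methylthio group should also polarize the alkyne through the lone pair of sulfur, but the forecaster judged that it donated more than a halogen, so it expected that this member would come third. The hydroxymethyl group was thought to withdraw only weakly through its saturated carbon. The forecaster reasoned that the methyl group was a net donor and expected that this member would have the highest barrier.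

Energies enter here, and unless something else is named, an energy here is an electronic energy at ωB97M-V/def2-TZVP on geometries from B3LYP-D3(BJ)/def2-SVP in the gas phase and a barrier is counted from the separated molecules. The blind forecast that the barriers would rise in the order the bromo member, the chloro member, the methylthio member, the hydroxymethyl member and the methyl member does not hold: in rising order of the barrier in electronic energy above the separated molecules at ωB97M-V/def2-TZVP//B3LYP-D3(BJ)/def2-SVP in the gas phase: the methylthio member, -3.4 kcal/mol; the bromo member, -1.0 kcal/mol, and the hydroxymethyl member, -0.4 kcal/mol, and the chloro member, -0.2 kcal/mol, about the same; the methyl member, 3.7 kcal/mol. The spread across the five members comes to a range of 7.1 kcal/mol between the lowest and the highest value of the barrier in electronic energy above the separated molecules at ωB97M-V/def2-TZVP//B3LYP-D3(BJ)/def2-SVP in the gas phase in the series. The method used for the geometries gives a range of 7.7 kcal/mol between the lowest and the highest value of the barrier in electronic energy above the separated molecules at B3LYP-D3(BJ)/def2-SVP in the gas phase in the series. Among its values stands a -6.9 kcal/mol barrier in electronic energy above the separated molecules at B3LYP-D3(BJ)/def2-SVP in the gas phase for the methylthio member. Another of them is a 0.8 kcal/mol barrier in electronic energy above the separated molecules at B3LYP-D3(BJ)/def2-SVP in the gas phase for the methyl member.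

Does the reaction energy go along with the barrier here? In rising order of the reaction energy in electronic energy between the separate, relaxed molecules of the two sides at ωB97M-V/def2-TZVP//B3LYP-D3(BJ)/def2-SVP in the gas phase: the chloro member, -94.6 kcal/mol, and the bromo member, -93.8 kcal/mol, about the same; the methylthio member, -89.7 kcal/mol; the hydroxymethyl member, -88.6 kcal/mol; the methyl member, -85.8 kcal/mol. Among the five members, in five of the seven pairs that differ in both, the lower barrier in electronic energy above the separated molecules at ωB97M-V/def2-TZVP//B3LYP-D3(BJ)/def2-SVP in the gas phase goes with the lower reaction energy between the separate, relaxed molecules of the two sides, in the other two with the higher: the two do not go one way together.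

And the length of C5-C2 at the transition state? In rising order of the length of C5-C2 at the transition state: the methyl member, 2.44 Å, and the hydroxymethyl member, 2.46 Å, and the methylthio member, 2.46 Å, about the same; the chloro member, 2.66 Å, and the bromo member, 2.68 Å, about the same. Among the five members, in two of the four pairs that differ in both, the lower barrier in electronic energy above the separated molecules at ωB97M-V/def2-TZVP//B3LYP-D3(BJ)/def2-SVP in the gas phase goes with the shorter C5-C2 distance at the transition state, in the other two with the longer: the two do not go one way together; in three further pairs the barrier differs though that distance does not.

Next come the two new bonds at the transition state. The bond orders are of Wiberg's kind, in the IAO basis and the charges are IAO charges, at B3LYP-D3(BJ)/def2-SVP. The transition state is early in all five members. Among the members that attach a saturated carbon to the alkyne, at the transition state of the hydroxymethyl member, C5-C2 and C3-C8 are about equally far along, and at the transition state of the methyl member, C5-C2 and C3-C8 are about equally far along. The values behind this are that C3-C8 stands at 16% of its change in bond order at the transition state of the hydroxymethyl member, and C5-C2 stands at 20% of its change in bond order. For the methyl group on the alkyne, C3-C8 stands at 19% of its change in bond order at the transition state of the methyl member, and C5-C2 stands at 22% of its change in bond order. Among the members with a halogen on the alkyne, C3-C8 and C5-C2 are about equally far along at the transition state of the bromo member, and C3-C8 and C5-C2 are about equally far along at the transition state of the chloro member. With sulfur on the alkyne, C3-C8 stands at 12% of its change in bond order at the transition state of the methylthio member, and C5-C2 stands at 18% of its change in bond order.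

The charges on the reacting carbons remain. The calculation places a charge of -0.31 e on C5 at the transition state of the methyl member and a charge of -0.34 e on C5 at the transition state of the bromo member. On the carbon bearing the isopropyl group there stands a charge of -0.15 e on C3 at the transition state of the methyl member, and the sulfur member has a charge of -0.14 e on C3 at the transition state of the methylthio member.

Does the charge on C8 at the transition state go along with the barrier? In rising order of the charge on C8 at the transition state: the methylthio member, -0.26 e; the bromo member, -0.21 e; the chloro member, -0.15 e; the hydroxymethyl member, -0.11 e; the methyl member, -0.07 e. Among the five members, in every pair that differs in both, the lower barrier in electronic energy above the separated molecules at ωB97M-V/def2-TZVP//B3LYP-D3(BJ)/def2-SVP in the gas phase goes with the more negative charge on C8 at the transition state.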